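Let us begin with what the forecaster could see: the structures on both sides of the arrow and the bonds that change. What could it not see? It had no number from the calculation.

You have the same drawing in front of you: `Clc1cccc([C:8]#[N+:9][O-:1])c1.CC(=O)[C:2]#[CH:7]>>CC(=O)[c:2]1[o:1][n:9][c:8](-c2cccc(Cl)c2)[cH:7]1`. The step drawn here, read from left to right, is a 1,3-dipolar cycloaddition of a nitrile oxide to an alkyne. Partner A is `[O-:1][N+:9]#[C:8]c1cccc(Cl)c1`, which bears O1, C8 and N9, and partner B is `[CH:7]#[C:2]C(C)=O`, which bears C2 and C7.

Read the structures slowly with me. In partner A, O1 is bonded to N9, and N9 is joined to C8 by a triple bond. O1 bears the formal negative charge and N9 the formal positive one. C8 carries the ring with the chlorine. In partner B, C2 and C7 share the triple bond. C2 carries the acetyl group and C7 carries a hydrogen. Two bonds form, C8-C7 and O1-C2, and a ring of five atoms closes: O1, N9, C8, C7 and C2.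

What did the forecaster make of this? The forecaster reasoned that the acetyl group on C2 would pull electron density out of the triple bond. It reasoned that this would leave C7 as the most electron-poor site. The forecaster mistook the carbon C8 for the nucleophilic end, which in a nitrile oxide is the oxygen, and so reasoned that C8 would close in on C7 readily. It reasoned that the oxygen end O1, which it wrongly took to be less nucleophilic, would stay further from C2. The forecaster expected a strongly exothermic step. It concluded that the transition state should be early, with both forming bonds still long. The forecaster guessed a length for each forming bond, and it guessed a figure for the barrier above the complex of the two partners.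

Now we open the calculation. How does the path run? The path runs in one stage.

How long are the forming bonds at the saddle point? The optimised structure has C8-C7 measuring 2.16 Å at the transition state. The forecast of 2.20 Å for C8-C7 came out 0.04 Å too long, which counts as a hit. On the oxygen side, it has O1-C2 measuring 2.45 Å. The forecast of 2.45 Å for O1-C2 came out exactly right, which counts as a hit. For scale, look at the product, which has C8-C7 measuring 1.43 Å at the product end of the path and O1-C2 measuring 1.35 Å.

You can also ask this question in terms of bond orders. Charges are IAO charges and bond orders are Wiberg bond orders in the IAO basis, at B3LYP-D3(BJ)/def2-SVP. Set the two forming bonds side by side: the bond order of C8-C7 at the transition state, 0.29, is larger than that of O1-C2, 0.16. Along the path O1-C2 lags behind C8-C7. And the bonds already present in the partners? At the saddle point they carry a bond order of 1.45 for N9-O1 at the transition state, a bond order of 2.07 for C8-N9 and a bond order of 2.57 for C7-C2.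

How far along the path does that place the saddle point? C8-C7 stands at 23% of its change in bond order, and O1-C2 stands at 14% of its change in bond order. On average the two forming bonds stand at 19% of their change in bond order. The blind forecast that the transition state would be early holds: the transition state is early.

Now we come to the energies. Unless the sentence names something else, read every energy as electronic energy at ωB97M-V/def2-TZVP on geometries from B3LYP-D3(BJ)/def2-SVP in the gas phase and every barrier as measured from the complex of the two partners. What does the whole step deliver? The calculation gives a -81.1 kcal/mol reaction energy in electronic energy between the minima at the two ends of the path at ωB97M-V/def2-TZVP//B3LYP-D3(BJ)/def2-SVP in the gas phase.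

And what does the saddle point cost? The bill opens with 15.3 kcal/mol of electronic energy to distort partner A into its transition-state shape at B3LYP-D3(BJ)/def2-SVP in the gas phase. Next comes 5.0 kcal/mol of electronic energy to distort partner B into its transition-state shape at B3LYP-D3(BJ)/def2-SVP in the gas phase. Set beside these stands an electronic interaction energy of -13.2 kcal/mol between the two distorted partners at the transition state at B3LYP-D3(BJ)/def2-SVP in the gas phase.

How high is the climb? There are two ways to count it. One is a 7.2 kcal/mol barrier in electronic energy above the separated molecules at B3LYP-D3(BJ)/def2-SVP in the gas phase. The other is a 19.0 kcal/mol barrier in electronic energy above the complex of the two partners at ωB97M-V/def2-TZVP//B3LYP-D3(BJ)/def2-SVP in the gas phase. The blind forecast of 12.0 kcal/mol for the barrier in electronic energy above the complex of the two partners at ωB97M-V/def2-TZVP//B3LYP-D3(BJ)/def2-SVP in the gas phase came out 7.0 kcal/mol too low.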